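In `FC(F)(F)[C@@H:8]([CH2:7][CH:4]=[CH2:6])[C:2](F)=[CH2:5]>>FC(F)(F)/[CH:8]=[C:2](/F)[CH2:5][CH2:6][CH:4]=[CH2:7]`, the bond C6-C5 has to be made and the bond C7-C8 has to be broken. The drawn chain runs from C5 through C2, C8, C7 and C4 to C6, so the new bond joins its two methylene ends. C8 carries the trifluoromethyl group and C2 the fluorine atom, and both stay where they are in the product. On the way to the product, C2-C5 and C6-C4 each drop to a single bond, while C8-C2 and C4-C7 each rise to a double bond. Each side as drawn therefore holds two carbon-carbon double bonds.

As drawn, from left to right, this step is a Cope rearrangement.

The calculation locates the saddle point of this step and the minima on both sides at B3LYP-D3(BJ)/def2-SVP in gas phase. At the saddle point the reacting atoms form a ring of six atoms, lying roughly as in the chair form of cyclohexane. Three questions are open. How high is the barrier at the level of the geometry? What is the energy difference between the two ends of the step? How far does each number differ at other levels? The discussion concerns this one saddle point and the levels named for it, and it ranks none of them.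

Energies are given in electronic energy at B3LYP-D3(BJ)/def2-SVP in the gas phase and a barrier is counted from the reactant at its lowest located minimum, unless something else is named. The optimised structures yield a 31.2 kcal/mol barrier in electronic energy above the reactant at its lowest located minimum at B3LYP-D3(BJ)/def2-SVP in the gas phase. For the two ends of the step they yield a reaction energy of -0.2 kcal/mol in electronic energy between the reactant and the product, each at its lowest located minimum at B3LYP-D3(BJ)/def2-SVP in the gas phase.

The remaining levels are single points on the same geometries. Two of them use one functional with two basis sets, M06-2X/6-311+G(d,p) and then M06-2X/def2-TZVP, and the third is ωB97M-V/def2-TZVP.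

On those geometries, the first of these levels brings a 34.6 kcal/mol barrier in electronic energy above the reactant at its lowest located minimum at M06-2X/6-311+G(d,p)//B3LYP-D3(BJ)/def2-SVP in the gas phase. For the two ends of the step, the entry is a reaction energy of 0.3 kcal/mol in electronic energy between the reactant and the product, each at its lowest located minimum at M06-2X/6-311+G(d,p)//B3LYP-D3(BJ)/def2-SVP in the gas phase. From B3LYP-D3(BJ)/def2-SVP to M06-2X/6-311+G(d,p)//B3LYP-D3(BJ)/def2-SVP the barrier, counted from the reactant at its lowest located minimum, rises by 3.4 kcal/mol; both barriers are in electronic energy in the gas phase.

With the second basis set, on the same geometries, the calculation brings a 35.4 kcal/mol barrier in electronic energy above the reactant at its lowest located minimum at M06-2X/def2-TZVP//B3LYP-D3(BJ)/def2-SVP in the gas phase. Beside it stands a reaction energy of 0.1 kcal/mol in electronic energy between the reactant and the product, each at its lowest located minimum at M06-2X/def2-TZVP//B3LYP-D3(BJ)/def2-SVP in the gas phase. From B3LYP-D3(BJ)/def2-SVP to M06-2X/def2-TZVP//B3LYP-D3(BJ)/def2-SVP the barrier, counted from the reactant at its lowest located minimum, rises by 4.2 kcal/mol; both barriers are in electronic energy in the gas phase.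

On the same geometries, the third level brings a 37.1 kcal/mol barrier in electronic energy above the reactant at its lowest located minimum at ωB97M-V/def2-TZVP//B3LYP-D3(BJ)/def2-SVP in the gas phase. For the same two ends, the entry is a reaction energy of -0.1 kcal/mol in electronic energy between the reactant and the product, each at its lowest located minimum at ωB97M-V/def2-TZVP//B3LYP-D3(BJ)/def2-SVP in the gas phase. From B3LYP-D3(BJ)/def2-SVP to ωB97M-V/def2-TZVP//B3LYP-D3(BJ)/def2-SVP the barrier, counted from the reactant at its lowest located minimum, rises by 5.9 kcal/mol; both barriers are in electronic energy in the gas phase.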